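The forecaster saw the drawn structures, the bonds that change, the level and the medium, and it saw no number of the calculation. The step as drawn is `[C@:8]([NH2+:3][C@@H]1CN(c2c(F)cc3c(n(cc(c3=O)C(=O)O)C3CC3)c2)C/C1=N/OC)(OC(C)(C)C)([O-:5])Oc1ccccc1.c1ccc[c:10]([nH:2]1)=[O:6]>>N1(c2cc3c(c(c(cn3C3CC3)C(O)=O)=O)cc2F)C[C@@H]([NH:3][C@@:8](OC(C)(C)C)(Oc2ccccc2)[OH:5])/C(C1)=N\OC.c1c[n:2][c:10](cc1)[OH:6]`. The change drawn is a proton relay through 2-pyridone which converts a zwitterionic tetrahedral adduct into the neutral form. In the reactants N3 carries H3 and a positive formal charge, C8 carries O5 with a negative formal charge, and the pyridone carries H2 on N2 and O6 on C10. In the products the former H2 sits on O5 and the former H3 sits on O6. O5-H2 and H3-O6 form, while N3-H3 and N2-H2 break.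

The forecaster reasoned that the separated charges of the substrate would be poorly stabilised in the gas phase. It expected their neutralisation to release much energy, even after the supposed cost of what it mistook for the less favourable tautomer of the shuttle; in the gas phase the hydroxypyridine is in fact slightly more stable than the pyridone. The forecaster assumed that the partners would lie preorganised in a ring, and it expected only small heavy-atom motions. Loss of zero-point energy in the stretching modes of the moving protons should reduce the barrier further on the free-energy scale.

For the lengths, the forecaster judged the alkoxide at O5 to be the strongest base present. It reasoned that the ammonium at N3 could protonate O6 only with difficulty until the pyridone had begun to lose H2. Transfer of H2 should therefore lead. At the saddle point H2 should sit near the centre between N2 and O5, with N2-H2 stretched and O5-H2 close to it in length.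

OrbMol v2 (a neural network potential) produced the energies and structures. On energies, barriers count from the minimum on the reactant side, in gas-phase free energy (298 K and 1 atm, Grimme's treatment of low modes); at the start of the path the molecules lie together as one complex. The computation shows a barrier that comes to 1.5 kcal/mol. The blind guess of 2.5 kcal/mol for the barrier lay 1.0 kcal/mol too high. The step comes out with a reaction energy of -2.3 kcal/mol between the minima at either end, where the products remain together as one complex. The barrier starts from one conformer and arrangement of the partners, and a lower one may exist.

The geometry comes next, with the proton H3 on N3. The reactant side has an N3-H3 distance of 1.05 Å at the path's start, and the saddle point has N3-H3 of length 1.33 Å in the transition structure. Toward O6, the saddle point shows H3-O6 of length 1.18 Å in the transition state, and the product side shows an H3-O6 separation of 1.00 Å at the end of the path.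

Bond orders add a second description of the same saddle point, and Wiberg bond orders were taken from GFN2-xTB. Around H3 the structure has an N3-H3 bond order of 0.39 in the transition structure and an H3-O6 bond order of 0.48. Around H2 it has an N2-H2 bond order of 0.62 and an O5-H2 bond order of 0.27. The carbon-oxygen bonds at C8 and at C10 show a C8-O5 bond order of 1.19 and an O6-C10 bond order of 1.31.

That leaves the lengths around H2. The reactant side has N2-H2 of length 1.04 Å at the path's start, and the saddle point has N2-H2 measuring 1.14 Å in the transition structure. The guess of 1.24 Å for N2-H2 was 0.10 Å too long. Across the two breaking bonds, N2-H2 at the saddle, 1.14 Å, is shorter than N3-H3, 1.33 Å. Transfer of H3 is further along, so the guess that H2 would lead did not hold. On the oxygen side of H2, the product has O5-H2 at 1.00 Å at the product end of the path. The saddle point has O5-H2 at 1.38 Å in the transition state. The forecast of 1.26 Å for O5-H2 ended up 0.12 Å too short. The potential mimics ωB97M-V with def2-TZVPD. The energy of the saddle point was lowered by three tenths of a kcal/mol, to match DFT on related steps.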